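The bonds to be made and broken stand in `C[N+:6]([CH-:8][C:9](C1OCCO1)=[CH2:5])=[CH2:2]>>C[N:6]1[CH:8]=[C:9](C2OCCO2)[CH2:5][CH2:2]1`: C2-C5 forms, and no bond breaks outright. As drawn, from left to right, this step is a 1,5-electrocyclisation of a C-vinyl azomethine ylide.

The reactant `[CH2:5]=[C:9]([CH-:8][N+:6](=[CH2:2])C)C1OCCO1` is an open chain of five atoms, C2, N6, C8, C9 and C5, with a methylene carbon at each end. C2 is doubly bonded to N6, which carries the formal positive charge and a methyl group. N6 is singly bonded to C8, a carbon with one hydrogen and the formal negative charge. C8 is singly bonded to C9, and C9 is doubly bonded to C5. C2 and C5 each bear two hydrogens. C9 carries a saturated five-membered ring of two oxygen atoms and three carbon atoms, a cyclic acetal, joined to C9 through the carbon that stands between the two oxygens. The bonds of this ring are drawn alike on both sides of the reaction, and so is the bond from N6 to its methyl group.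

In the same step, N6-C2 drops to a single bond, C9-C5 drops to a single bond, and C8-C9 rises to a double bond. The product `C[N:6]1[CH:8]=[C:9](C2OCCO2)[CH2:5][CH2:2]1` holds a new five-membered ring of N6, C8, C9, C5 and C2. Both formal charges are gone: N6 is a neutral ring nitrogen bearing its methyl group, C8 keeps one hydrogen, C9 keeps the acetal ring, and C2 and C5 are ring methylene groups.

Electronic energies in the gas phase, barriers from the reactant at its lowest located minimum; both levels on geometries from B3LYP-D3(BJ)/def2-SVP. At B3LYP-D3(BJ)/def2-SVP this step's barrier is 10.4 kcal/mol, at ωB97M-V/def2-TZVP 9.7 kcal/mol: a move by -0.7 kcal/mol. In its class, 93 steps computed alike, the same change comes to -1.6 kcal/mol in the median and to between -1.9 kcal/mol and -0.6 kcal/mol in eight of ten: this step lies inside that span. Add the class's median to a barrier at B3LYP-D3(BJ)/def2-SVP: in eight of ten or more of these steps the sum lay within 1.0 kcal/mol of the barrier at ωB97M-V/def2-TZVP; on a next step of the class allow for as much. For this step the sum is 8.8 kcal/mol and the barrier at ωB97M-V/def2-TZVP 9.7 kcal/mol: 0.9 kcal/mol apart, within the allowance; taken as it is, the barrier at B3LYP-D3(BJ)/def2-SVP misses that at ωB97M-V/def2-TZVP by 0.7 kcal/mol; this step is itself among the 93 steps counted.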